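In which orientation do `[S-:4][N+:2]#[C:1]c1ccc(Cl)cc1` and `[CH:3]#[C:9]OCC` join into a ring, and what barrier does each orientation have?

Begin with the structures. In the sulfur-bearing molecule, C1 carries the chlorophenyl group and is triply bonded to N2, which bears a formal positive charge. S4 is bonded to N2 and bears a formal negative charge. The atoms C1, N2 and S4 make a chain, so its two ends are C1 and S4. In the alkyne, C9 carries the ethoxy group and C3 carries a hydrogen atom. Each end of the chain must bond to one end of the triple bond, and that can happen in two ways. Two bonds form on each path, and each path closes a five-membered ring.

The path named substituted carbon at sulfur is `Clc1ccc([C:1]#[N+:2][S-:4])cc1.CCO[C:9]#[CH:3]>>CCO[c:9]1[s:4][n:2][c:1](-c2ccc(Cl)cc2)[cH:3]1`: C1-C3 and S4-C9 form, and the product is `CCOc1cc(-c2ccc(Cl)cc2)ns1`, with the ethoxy group on the ring carbon bonded to sulfur. The path named substituted carbon at carbon is `Clc1ccc([C:1]#[N+:2][S-:4])cc1.CCO[C:9]#[CH:3]>>CCO[c:9]1[c:1](-c2ccc(Cl)cc2)[n:2][s:4][cH:3]1`: C1-C9 and S4-C3 form, and the product is `CCOc1csnc1-c1ccc(Cl)cc1`, where the ethoxy-bearing carbon is bonded to the aryl-bearing carbon.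

From these structures the forecaster reasoned that S4 would be the nucleophilic end of the chain and C1 its electrophilic end. The forecaster expected that the ethoxy oxygen would push electron density onto C3, leaving C9 as the electrophilic end of the alkyne. The forecaster argued that matching these polarities would pair C1 with C3 and S4 with C9. The forecaster thought that the opposite pairing would put two nucleophilic ends together and two electrophilic ends together. The forecaster expected that the substituted carbon at sulfur path would have the lower barrier, and that a gap of definite size would separate the two paths.

For the energies, the level is ωB97M-V/def2-TZVP//B3LYP-D3(BJ)/def2-SVP in the gas phase and the energies are given in electronic energy, unless something else is named; a barrier is counted from the separated molecules. The blind forecast that the substituted carbon at sulfur path would have the lower barrier holds: the barrier in electronic energy above the separated molecules at ωB97M-V/def2-TZVP//B3LYP-D3(BJ)/def2-SVP in the gas phase on the substituted carbon at carbon path, 12.1 kcal/mol, is higher than that on the substituted carbon at sulfur path, 10.3 kcal/mol. As for the size of the separation, the blind forecast of 4.0 kcal/mol for the gap by which the substituted carbon at sulfur path would lie below the other, both barriers taken in electronic energy above the separated molecules at ωB97M-V/def2-TZVP//B3LYP-D3(BJ)/def2-SVP in the gas phase, came out 2.2 kcal/mol too large.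

In the calculation, the barrier in electronic energy above the separated molecules at ωB97M-V/def2-TZVP//B3LYP-D3(BJ)/def2-SVP in the gas phase of the substituted carbon at sulfur path lies 1.8 kcal/mol below that of the substituted carbon at carbon path, and the substituted carbon at sulfur path is favoured over the substituted carbon at carbon path, of the paths computed. The barrier in electronic energy above the separated molecules at B3LYP-D3(BJ)/def2-SVP in the gas phase on the substituted carbon at carbon path, 8.0 kcal/mol, is higher than that on the substituted carbon at sulfur path, 3.2 kcal/mol. Turning to the products, the reaction energy in electronic energy between the separate, relaxed molecules of the two sides at ωB97M-V/def2-TZVP//B3LYP-D3(BJ)/def2-SVP in the gas phase on the substituted carbon at sulfur path, -93.7 kcal/mol, is lower than that on the substituted carbon at carbon path, -91.8 kcal/mol.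

What do the two transition states look like? Charges are IAO charges and bond orders are Wiberg bond orders in the IAO basis, at B3LYP-D3(BJ)/def2-SVP. The transition state is early in both paths. On the path that joins S4 to C9, C1-C3 has made 28% of its change in bond order at the transition state of the substituted carbon at sulfur path, and S4-C9 has made 11% of its change in bond order. At the transition state of the substituted carbon at sulfur path, S4-C9 is less advanced than C1-C3. On the path that joins S4 to C3, C1-C9 has made 19% of its change in bond order at the transition state of the substituted carbon at carbon path, and S4-C3 has made 20% of its change in bond order. At the transition state of the substituted carbon at carbon path, S4-C3 and C1-C9 are about equally far along.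

Next come the charges at these two saddle points. The alkyne carbons carry 0.21 e on C9 at the transition state of the substituted carbon at sulfur path and -0.33 e on C3. The same two atoms carry 0.10 e on C9 at the transition state of the substituted carbon at carbon path and -0.31 e on C3. At the carbon end of the chain, the charge on C1 at the transition state of the substituted carbon at carbon path, 0.10 e, and that at the transition state of the substituted carbon at sulfur path, 0.12 e, are about the same. At the sulfur end, the charge on S4 at the transition state of the substituted carbon at carbon path, 0.05 e, is more positive than that at the transition state of the substituted carbon at sulfur path, -0.10 e.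

Does the barrier go along with the charge on S4 at the transition state?

In this pair the lower barrier in electronic energy above the separated molecules at ωB97M-V/def2-TZVP//B3LYP-D3(BJ)/def2-SVP in the gas phase goes with the more negative charge on S4 at the transition state.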